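What is the barrier of the step `CC[S@@:2](=O)[O:6][CH2:1][CH:5]=[CH2:9]>>CC[S@:2](=O)([CH2:9][CH:5]=[CH2:1])=[O:6]`, and which numbers can be quoted for it? The bond C9-S2 forms and the bond C1-O6 breaks. C9-C5 drops to a single bond, C5-C1 rises to a double bond, and O6-S2 rises to a double bond. The allyl fragment therefore leaves oxygen at C1 and arrives on sulfur at C9, while the ethyl group stays on S2 throughout. The reacting atoms S2, O6, C1, C5 and C9 form a ring of five atoms at the transition state. As drawn, from left to right, this step is a [2,3] rearrangement of an allyl sulfinate to an allyl sulfone.

How high is the saddle point of this step, how does its barrier move from one kind of energy to the next, and from where is it counted? The level is ωB97M-V/def2-TZVP//B3LYP-D3(BJ)/def2-SVP in the gas phase and the energies are given in electronic energy, unless something else is named; a barrier is counted from the reactant at its lowest located minimum. The calculation finds a barrier of 35.7 kcal/mol in electronic energy above the reactant at its lowest located minimum at ωB97M-V/def2-TZVP//B3LYP-D3(BJ)/def2-SVP in the gas phase.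

Zero-point energy is the energy of vibration that a molecule retains even in its lowest vibrational state. With this term the step has a barrier of 34.7 kcal/mol in electronic energy with zero-point energy above the reactant at its lowest located minimum at ωB97M-V/def2-TZVP//B3LYP-D3(BJ)/def2-SVP in the gas phase. Going from electronic energy to electronic energy with zero-point energy at B3LYP-D3(BJ)/def2-SVP in the gas phase moves the barrier, counted from the reactant at its lowest located minimum, by 1.0 kcal/mol, which counts as about the same. Enthalpy comes next, and the step shows a barrier of 34.4 kcal/mol in enthalpy above the reactant at its lowest located minimum at ωB97M-V/def2-TZVP//B3LYP-D3(BJ)/def2-SVP in the gas phase. Going from electronic energy to enthalpy at B3LYP-D3(BJ)/def2-SVP in the gas phase lowers the barrier, counted from the reactant at its lowest located minimum, by 1.3 kcal/mol. Free energy brings a barrier of 35.4 kcal/mol in free energy (harmonic, 1 atm) above the reactant at its lowest located minimum at ωB97M-V/def2-TZVP//B3LYP-D3(BJ)/def2-SVP in the gas phase. Going from electronic energy to free energy (harmonic, 1 atm) at B3LYP-D3(BJ)/def2-SVP in the gas phase moves the barrier, counted from the reactant at its lowest located minimum, by 0.3 kcal/mol, which counts as about the same. The treatment of the low modes brings a barrier of 35.3 kcal/mol in free energy (low modes after Grimme, 1 atm) above the reactant at its lowest located minimum at ωB97M-V/def2-TZVP//B3LYP-D3(BJ)/def2-SVP in the gas phase. With the other standard state, the two treatments come to a barrier of 35.4 kcal/mol in free energy (harmonic, 1 M) above the reactant at its lowest located minimum at ωB97M-V/def2-TZVP//B3LYP-D3(BJ)/def2-SVP in the gas phase and a barrier of 35.3 kcal/mol in free energy (low modes after Grimme, 1 M) above the reactant at its lowest located minimum at ωB97M-V/def2-TZVP//B3LYP-D3(BJ)/def2-SVP in the gas phase.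

From where is the barrier counted? The reactant is a single molecule, and every barrier so far starts from its lowest minimum. The path has a starting point of its own, and from that the step has a barrier of 35.8 kcal/mol in electronic energy above the minimum at the reactant end of the path at ωB97M-V/def2-TZVP//B3LYP-D3(BJ)/def2-SVP in the gas phase.

Where does the step lead? The step has a reaction energy in electronic energy between the minima at the two ends of the path at ωB97M-V/def2-TZVP//B3LYP-D3(BJ)/def2-SVP in the gas phase that comes to -10.1 kcal/mol. The path shows a reaction energy in electronic energy between the minima at the two ends of the path at B3LYP-D3(BJ)/def2-SVP in the gas phase that comes to 3.4 kcal/mol.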